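Let us put `Oc1c[nH:3][c:4]([NH2:8])n1` on the board and read what sits around the reacting atoms. C4 is a ring carbon, and it carries three nitrogens: the exocyclic amino nitrogen N8, the ring nitrogen N3, and the other ring nitrogen, which bears no hydrogen. N3 already holds a hydrogen of its own. The hydroxyl group sits on the ring carbon on the opposite side of that unprotonated nitrogen, away from N8 and N3. The product we draw as `O[C+]1[CH-][NH2+:3][C+:4]([NH-:8])[N-]1`. In this step N8-H8 breaks and N3-H8 forms. N8 and N3 are both bonded to C4, so the reacting atoms H8, N8, C4 and N3 make a ring of four at the transition state. As drawn, N3 ends up with two hydrogens and a positive formal charge, and N8 with a negative one.

What would one expect from these drawings alone? The forecaster reasoned that a hydrogen crossing such a cramped four-atom ring should be costly, since the two nitrogens would point poorly toward each other. It reasoned that the charge-separated product should lie well above the neutral reactant, and that this should add to the barrier. The forecaster inferred that the transition state should therefore look like the product and come late. It expected a single passage with no intermediate, and it expected the loss of N8-H8 to run ahead of the gain of N3-H8.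

Now we walk the path, and we need two conventions. For energies, unless something else is named, an energy here is an electronic energy at B3LYP-D3(BJ)/def2-SVP in the gas phase, and a barrier is counted from the minimum at the reactant end of the path. For the bonds, by bond order is meant the Wiberg bond order in the IAO basis.

We begin near the reactant end and look at where H8 stands between its two nitrogens: at 6% of the stretch of the path in which the bonds change the electronic energy at B3LYP-D3(BJ)/def2-SVP in the gas phase is 36.8 kcal/mol above the minimum at the reactant end of the path, with N3-H8 at 1.84 Å (bond order 0.04), N8-H8 at 1.03 Å (0.84).

Next we ask how high the path goes. The calculation gives a 70.6 kcal/mol barrier in electronic energy above the minimum at the reactant end of the path at B3LYP-D3(BJ)/def2-SVP in the gas phase. On the same geometries, the second level gives a 71.3 kcal/mol barrier in electronic energy above the minimum at the reactant end of the path at ωB97M-V/def2-TZVP//B3LYP-D3(BJ)/def2-SVP in the gas phase. On the height, then: the blind forecast of 48.0 kcal/mol for the barrier in electronic energy above the minimum at the reactant end of the path at B3LYP-D3(BJ)/def2-SVP in the gas phase came out 22.6 kcal/mol too low.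

Where along the bond changes does that summit sit? According to the calculation, the transition state lies at 53% of the stretch of the path in which the bonds change. On the position: the blind forecast that the transition state would be late does not hold: judged by how far the bond changes have come, the transition state is central.

Beyond the summit we look again at H8 and its two nitrogen partners, now on the product side: at 73% of the stretch of the path in which the bonds change the electronic energy at B3LYP-D3(BJ)/def2-SVP in the gas phase is 63.1 kcal/mol above the minimum at the reactant end of the path, with N3-H8 at 1.12 Å (bond order 0.69), N8-H8 at 1.62 Å (0.15).

Does anything interrupt the passage between the two ends? On the shape of the path: the blind forecast that the path would run in one stage holds: the path runs in one stage.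

That leaves the question of how the two bonds to H8 share the journey. The calculation finds that N8-H8 is half changed at 47% of the stretch of the path in which the bonds change, and that N3-H8 is half changed at 52% of that stretch. On the sequence: the blind forecast that N8-H8 would change before N3-H8 along the path stays open: the calculation does not settle it.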